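The forecaster saw the drawn structures and the list of bonds that change, and not one number from the calculation. As a synthetic chemist, I begin with the same drawing and ask who holds which proton. The step as drawn is `CCC(C)(C)[N@H+:1]([C@H]1C(=O)C(=O)[C@@H]1CNc1c(C)cc(Cl)cc1Cl)[C@@](C)(Oc1ccccc1)[O-:5].[O:8]=[c:10]1[nH:4]cccc1>>c1(C)cc(Cl)cc(c1NC[C@H]1C(C([C@@H]1[N:1](C(C)(CC)C)[C@@](Oc1ccccc1)([OH:5])C)=O)=O)Cl.c1[n:4][c:10](ccc1)[OH:8]`. The drawing shows a proton relay by way of 2-pyridone which converts a zwitterionic tetrahedral adduct into the neutral form.

On the left, N1 carries H1 and a positive charge. It also bears a tertiary alkyl group and a four-membered ring with two ketones. The carbon next to N1 holds O5, which carries a negative charge, along with a methyl group and a phenoxy group. In the pyridone, N4 carries H4 and C10 bears O8. Across the step, O5-H4 and H1-O8 form, while N1-H1 and N4-H4 break.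

The forecaster reasoned that charge separation would be very costly in the gas phase. It reasoned that neutralising it should release a great deal of energy even after paying for what it mistook for the less favourable form of the shuttle, the hydroxypyridine, which in the gas phase is slightly more stable than the pyridone. The forecaster thought the relay ring and some loss of amide character in the pyridone would add a little cost. It expected a cheap step with an early transition state.

The forecaster judged O5 to be by far the strongest base present. It expected H4 to run ahead and sit close to O5 at the saddle. That should leave a pyridonate-like shuttle with O8 basic enough to pull H1 from N1. The forecaster thought N1 a weak base that would hold H1 loosely. It expected the highest point to come as H1 leaves N1. It expected N1-H1 there to be stretched beyond its normal length and short of the midpoint of the transfer.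

Now for the calculation. Barriers count from the reactant-side minimum, as gas-phase electronic energy; in that minimum the molecules form one complex. The origin of both energies and geometries is OrbMol v2, a neural network potential.

The step has a 6.6 kcal/mol barrier. The blind forecast of 3.0 kcal/mol for the barrier lay 3.6 kcal/mol too low. Reactants and products are separated by a -1.3 kcal/mol reaction energy between the path's two minima, where the products lie together as one complex. At this level and between these minima, the step releases less energy than the forecaster expected. The start is one located arrangement of the partners, in one conformer, which need not be the lowest.

For the bonds themselves, one definition is needed: GFN2-xTB gave the Wiberg bond orders. In the reactants, each proton sits on its nitrogen, with N1-H1 of length 1.05 Å at the reactant end of the path and N4-H4 at 1.03 Å at the start of the path. In the products, each sits on its new oxygen, with O5-H4 at 1.00 Å in the path's last minimum and H1-O8 at 0.99 Å at the product end.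

At the saddle point, the pyridone nitrogen shows an N4-H4 distance of 1.09 Å in the transition state and a bond order of 0.72 for N4-H4. The new bond to O5 comes with a bond order of 0.17 for O5-H4 and O5-H4 at 1.51 Å at the saddle point. The forecast of 1.12 Å for O5-H4 lay 0.39 Å too short.

On the other side of the shuttle, H1-O8 in the transition structure, 1.18 Å, is shorter than O5-H4, 1.51 Å. The oxygen O8 there carries a bond order of 0.48 for H1-O8 at the saddle point and a bond order of 1.32 for O8-C10.

That leaves the bond that breaks at N1, with a bond order of 0.38 for N1-H1 and N1-H1 at 1.35 Å at the saddle point. The guess of 1.22 Å for N1-H1 ended up 0.13 Å too short. The potential approximates ωB97M-V in def2-TZVPD. One shift fitted to DFT on related steps lowered the energy of the saddle point by three tenths of a kcal/mol. The electronic energies hold no zero-point energy, and a hydrogen moves in this step.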